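Notes to self on the fork in `C/[CH:3]=[CH:6]/[CH2:7][CH2:5]/[CH:8]=[CH:1]/c1ccccc1`. Start with what the drawing shows. C1 carries the phenyl group, C3 carries the methyl group, and each of them is one end of a double bond: C8-C1 on the phenyl side, C3-C6 on the methyl side. Between the two alkenes sit the methylene carbons C7 and C5, joined to each other. The six labelled carbons make up the whole reacting chain.

Both routes change the same bonds. C3-C1 forms, C7-C5 breaks. C6-C7 and C5-C8 each rise to a double bond, while C3-C6 and C8-C1 each drop to a single bond. The reacting atoms form a ring of six at the transition state, and the routes are named by the shape of that ring: boat or chair. The boat route gives `[CH2:7]=[CH:6][C@H:3](C)[C@@H:1]([CH:8]=[CH2:5])c1ccccc1`, the chair route gives `[CH2:7]=[CH:6][C@@H:3](C)[C@@H:1]([CH:8]=[CH2:5])c1ccccc1`. As drawn, the two products differ in the configuration at the methyl-bearing carbon C3 only.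

What would one expect from the structures alone? The forecaster reasoned that the boat would lay the two three-carbon halves eclipsed over one another, and that C6 and C8 would then come close enough to repel. The forecaster thought that the chair would let both the methyl and the phenyl group take the roomy positions of the ring. The forecaster argued that the phenyl group would help both transition states about equally, and that the methyl group would add next to nothing to the difference. It reasoned that in the boat the phenyl group would be pushed toward the opposite half at some extra cost. The forecaster expected that the chair path would have the clearly lower barrier, with a gap of the ordinary size for an open-chain diene of this kind.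

Convention for the energies: unless something else is named, an energy here is an electronic energy at ωB97M-V/def2-TZVP on geometries from B3LYP-D3(BJ)/def2-SVP in the gas phase, and a barrier is counted from the reactant at its lowest located minimum. On the ordering, the blind forecast that the chair path would have the lower barrier holds: the barrier in electronic energy above the reactant at its lowest located minimum at ωB97M-V/def2-TZVP//B3LYP-D3(BJ)/def2-SVP in the gas phase on the boat path, 47.5 kcal/mol, is higher than that on the chair path, 39.2 kcal/mol. As for the size of the separation, the blind forecast of 6.0 kcal/mol for the gap by which the chair path would lie below the other, both barriers taken in electronic energy above the reactant at its lowest located minimum at ωB97M-V/def2-TZVP//B3LYP-D3(BJ)/def2-SVP in the gas phase, came out 2.3 kcal/mol too small.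

Now each saddle point in turn. The optimised boat structure has C3-C1 at 2.34 Å and C7-C5 at 2.43 Å at the boat transition state. For how far the bonds have come I need a definition: by bond order is meant the Wiberg bond order in the IAO basis, at B3LYP-D3(BJ)/def2-SVP. On that measure C3-C1 stands at 36% of its change in bond order at the boat transition state, and C7-C5 stands at 73% of its change in bond order. In the calculation, C7-C5 is further along than C3-C1 at the boat transition state.

The chair saddle point shows C3-C1 at 2.16 Å and C7-C5 at 2.25 Å at the chair transition state. There C3-C1 stands at 45% of its change in bond order, and C7-C5 stands at 65% of its change in bond order.

The verdict from the common zero: the barrier in electronic energy above the reactant at its lowest located minimum at ωB97M-V/def2-TZVP//B3LYP-D3(BJ)/def2-SVP in the gas phase of the boat path lies 8.3 kcal/mol above that of the chair path. Accordingly, the chair path is favoured over the boat path, of the paths computed.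

What sets the two saddle points apart? For the forming bond, C3-C1 at the boat transition state, 2.34 Å, is longer than that bond at the chair transition state, 2.16 Å. For the breaking bond, C7-C5 at the boat transition state, 2.43 Å, is longer than that bond at the chair transition state, 2.25 Å. In bond-order terms, the share of its change in bond order that C3-C1 has made at the chair transition state, 45%, is larger than that at the boat transition state, 36%, and the share of its change in bond order that C7-C5 has made at the chair transition state, 65%, is smaller than that at the boat transition state, 73%. On position along the path, the transition state is central in both paths. The two product sides are worth a check as well: the reaction energy in electronic energy between the separate, relaxed molecules of the two sides at ωB97M-V/def2-TZVP//B3LYP-D3(BJ)/def2-SVP in the gas phase on the chair path, 4.8 kcal/mol, and that on the boat path, 5.0 kcal/mol, are about the same.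

At the geometry's own level, the barrier in electronic energy above the reactant at its lowest located minimum at B3LYP-D3(BJ)/def2-SVP in the gas phase on the boat path, 39.5 kcal/mol, is higher than that on the chair path, 33.8 kcal/mol.

Which C3-C1 distance goes with which barrier? In this pair the lower barrier in electronic energy above the reactant at its lowest located minimum at ωB97M-V/def2-TZVP//B3LYP-D3(BJ)/def2-SVP in the gas phase goes with the shorter C3-C1 distance at the transition state.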